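The forecaster began with the drawing `[CH3:7][OH:8].N#Cc1cccc([N:6]=[CH2:3])c1>>[CH2:7]=[O:8].N#Cc1cccc([NH:6][CH3:3])c1`. At once the forecaster thought that no catalyst would be there to organise the electrons. As drawn, from left to right, this step is an uncatalysed transfer of two hydrogens from an alcohol to an imine. Partner A is `[CH3:7][OH:8]`, which bears H7, C7, O8 and H8, and partner B is `[CH2:3]=[N:6]c1cccc(C#N)c1`, which bears C3 and N6. The drawing shows what must change: H7 leaves C7 for C3, and H8 leaves O8 for N6. Two bonds form and two break, C7-O8 rises to a double bond, and C3-N6 drops to a single bond. Three things have to be known: how high the barrier is, how long the two bonds to H7 are at the transition state, and where that transition state lies between the two ends.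

How high should the climb be? The forecaster reasoned that a hydride passing between two carbons should carry a large intrinsic cost. It expected the aryl ring with its cyano group to make C3 a better hydride acceptor and to trim the barrier. The same ring should make N6 less basic, and that should partly offset the gain. The forecaster judged partner A the poorest hydride donor among simple alcohols, with no alkyl groups to stabilise C7. From these opposing effects the forecaster inferred a barrier.

And where should the transition state lie? The forecaster reasoned that the carbon-nitrogen double bond lost and the carbon-oxygen double bond gained should be of comparable strength. It concluded that such a step should have a central transition state. The forecaster pictured H7 roughly midway between the two carbons. The forecaster expected H7-C7 to be somewhat shorter than H7-C3, because the hydrogen should still be largely attached to C7 when the proton transfer pulls the system over.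

Which energies are meant from here on? Barriers are counted from the complex of the two partners; unless something else is named they are given in enthalpy, in the gas phase, at ωB97M-V/def2-TZVP//B3LYP-D3(BJ)/def2-SVP. What does the climb consist of, partner by partner? The 54.9 kcal/mol of electronic energy to distort partner A, the 7.6 kcal/mol of electronic energy to distort partner B and the electronic interaction energy of -45.5 kcal/mol between them add up to the barrier of 17.0 kcal/mol in electronic energy above the separated molecules at B3LYP-D3(BJ)/def2-SVP in the gas phase. Which pairing of frontier orbitals lies closer? The gap from the HOMO of partner B to the LUMO of partner A at B3LYP-D3(BJ)/def2-SVP, 8.4 eV, is larger than the gap from the HOMO of partner A to the LUMO of partner B at B3LYP-D3(BJ)/def2-SVP, 5.4 eV. And what is the height in question? The calculation arrives at a barrier of 31.0 kcal/mol in enthalpy above the complex of the two partners at ωB97M-V/def2-TZVP//B3LYP-D3(BJ)/def2-SVP in the gas phase. The blind forecast of 38.0 kcal/mol for the barrier in enthalpy above the complex of the two partners at ωB97M-V/def2-TZVP//B3LYP-D3(BJ)/def2-SVP in the gas phase was 7.0 kcal/mol too high.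

Next the geometry, beginning with the bond that H7 leaves. The path opens with H7-C7 at 1.11 Å at the reactant end of the path. The optimised structure has H7-C7 at 1.28 Å at the transition state. The forecast of 1.35 Å for H7-C7 was 0.07 Å too long, which counts as a hit. On the other carbon the path closes with H7-C3 at 1.10 Å at the product end of the path, and the optimised structure has H7-C3 at 1.50 Å at the transition state. The forecast of 1.45 Å for H7-C3 was 0.05 Å too short, which counts as a hit. For H8 the same structure shows O8-H8 at 1.31 Å and H8-N6 at 1.17 Å.

Lengths alone leave open how far each bond has travelled, and that needs a measure. By bond order is meant the Wiberg bond order in the IAO basis, by charge the IAO charge, at B3LYP-D3(BJ)/def2-SVP. Does charge pass between the molecules on the way? Partner A has given up 0.03 e of charge at the transition state, and partner B has taken up 0.03 e of charge at the transition state. What of the two bonds to H7? H7-C7 stands at 39% of its change in bond order at the transition state, and H7-C3 stands at 37% of its change in bond order. What of the two bonds to H8? O8-H8 stands at 62% of its change in bond order, and H8-N6 stands at 61% of its change in bond order. On average the four forming and breaking bonds stand at 50% of their change in bond order. The calculation also gives a synchronicity of 0.84 at the transition state. The path has a single stage. Where, then, does the saddle point lie between the two ends? The blind forecast that the transition state would be central holds: this is a central transition state.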